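Which end of the alkyne joins which end of the diene when these two molecules meet?

That is a good question, and the place to begin is the two drawings. The diene is `CO/[CH:3]=[CH:7]\[CH:4]=[CH2:9]`. Its carbon chain runs C3, C7, C4, C9, with a double bond at each end of the chain and a single bond in the middle. The methoxy group sits on C3, and the far end of the chain, C9, is a methylene end with no substituent. The alkyne is `N#C[C:6]#[CH:8]`. The cyano group sits on C6, and the neighbouring alkyne carbon, C8, carries a hydrogen. Each molecule therefore has two different ends, and that is where your question comes from.

The diene offers C3 and C9, the alkyne offers C6 and C8, and two new bonds are needed to close a ring of six atoms. There are two ways of pairing these ends. On the ortho path, C9-C8 forms and C3-C6 forms, as drawn here: `CO/[CH:3]=[CH:7]\[CH:4]=[CH2:9].N#C[C:6]#[CH:8]>>CO[C@@H:3]1[CH:7]=[CH:4][CH2:9][CH:8]=[C:6]1C#N`. Walk round that ring from C3 and you pass C7, C4, C9, C8 and C6, then return to C3. The methoxy carbon and the cyano carbon are direct neighbours in the product, `CO[C@@H:3]1[CH:7]=[CH:4][CH2:9][CH:8]=[C:6]1C#N`. On the meta path, C9-C6 forms and C3-C8 forms: `CO/[CH:3]=[CH:7]\[CH:4]=[CH2:9].N#C[C:6]#[CH:8]>>CO[C@@H:3]1[CH:7]=[CH:4][CH2:9][C:6](C#N)=[CH:8]1`. Walk round this ring from C3 and you pass C7, C4, C9, C6 and C8. Now C8 stands between the two substituted carbons, in `CO[C@@H]1C=CCC(C#N)=C1`.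

The two paths share the remaining changes in the drawing. On both, C4-C7 rises to a double bond, C9-C4 and C7-C3 drop to single bonds, and C8-C6 goes from triple to double as drawn. The difference lies purely in the pairing of the ends.

Three things are still open. How far has each new bond come at its transition state? How high is each barrier? And in what do the two transition states differ?

Take the ortho path. Its reacting atoms form a ring of six atoms at the transition state, and the same holds on the meta path. To follow the bonds, we need a measure: charges are IAO charges and bond orders are Wiberg bond orders in the IAO basis, at B3LYP-D3(BJ)/def2-SVP. On this path, C9-C8 has made 43% of its change in bond order at the ortho transition state, and C3-C6 has made 16% of its change in bond order. Turning to the meta path, C9-C6 has made 25% of its change in bond order at the meta transition state, and C3-C8 has made 34% of its change in bond order.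

Now for the height of each barrier. Here the level is ωB97M-V/def2-TZVP//B3LYP-D3(BJ)/def2-SVP in the gas phase, energies are told in electronic energy and a barrier is measured from the separated molecules, save where something else is named. Set side by side, from the meta path to the ortho path the barrier in electronic energy above the separated molecules at ωB97M-V/def2-TZVP//B3LYP-D3(BJ)/def2-SVP in the gas phase goes down by 2.6 kcal/mol, from 22.1 kcal/mol to 19.5 kcal/mol. This brings us to the answer to your question: the ortho path is favoured over the meta path, of the paths computed.

What sets the two transition states apart? Look at the two new bonds of the ortho structure: at the ortho transition state, C3-C6 is less advanced than C9-C8. As for their place along the reaction, the transition state is early in both paths.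

The alkyne carbons come next. The ortho transition state has a charge of -0.13 e on C8 at the ortho transition state and a charge of -0.13 e on C6. The meta transition state has a charge of -0.08 e on C6 at the meta transition state and a charge of -0.18 e on C8. At the two ends of the diene, the two paths are about the same in the charge on C9 and the charge on C3, all at the transition state.

And what about the two products? The reaction energy in electronic energy between the separate, relaxed molecules of the two sides at ωB97M-V/def2-TZVP//B3LYP-D3(BJ)/def2-SVP in the gas phase on the meta path, -63.2 kcal/mol, and that on the ortho path, -63.6 kcal/mol, are about the same.

Finally, here are the two barriers at the geometry's own level: the barrier in electronic energy above the separated molecules at B3LYP-D3(BJ)/def2-SVP in the gas phase on the ortho path, 11.8 kcal/mol, is lower than that on the meta path, 16.2 kcal/mol.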